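The forecaster thought of a dipole with two termini as soon as the structures came up. They are drawn as `CC/[C:7](C)=[S+:4]/[O-:2].FC(F)(F)[C:1]#[CH:8]>>CC[C@@:7]1(C)[S:4][O:2][C:1](C(F)(F)F)=[CH:8]1`. The step drawn here, read from left to right, is a 1,3-dipolar cycloaddition of a sulfine (a thiocarbonyl oxide) to an alkyne. Partner A is `CC/[C:7](C)=[S+:4]/[O-:2]`, which bears O2, S4 and C7, and partner B is `[CH:8]#[C:1]C(F)(F)F`, which bears C1 and C8. In the drawing, C7 carries a methyl and an ethyl group and stands doubly bonded to S4, which carries O2, with a formal positive charge on S4 and a formal negative charge on O2. C1 carries the trifluoromethyl group, and C8 is the terminal alkyne carbon with its hydrogen. The new bonds are C7-C8 and O2-C1, and they close a five-membered ring of C7, C8, C1, O2 and S4, in which C1 and C8 are joined by a double bond and C7-S4 has dropped to a single bond.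

The forecaster reasoned that the two alkyl groups on C7 would push electron density onto that carbon and make it the nucleophilic end of the dipole. It reasoned that the trifluoromethyl group would leave the remote terminal C8 as the alkyne carbon wanting a nucleophile. The forecaster expected O2-C1 to stay longer than C7-C8 at the transition state, with the oxygen still loosely engaged. It judged that the match between the alkylated sulfine and the trifluoromethyl alkyne would fix the height of the barrier above the complex. It reasoned that a strongly exothermic ring closure should place the transition state early, with both forming bonds still long.

In the calculation, the path runs in one stage, and the saddle point has a single imaginary frequency of 436i cm-1. The optimised structure there shows a C7-C8 distance of 2.25 Å at the transition state, and the forecast of 2.25 Å for C7-C8 was exactly right, which counts as a hit. The other forming bond comes with an O2-C1 distance of 2.11 Å; the forecast of 2.50 Å for O2-C1 was 0.39 Å too long. For comparison, the closed ring has a C7-C8 distance of 1.51 Å at the product end of the path and an O2-C1 distance of 1.35 Å.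

How far have the bonds come at that point? Charges are IAO charges and bond orders are Wiberg bond orders in the IAO basis, at B3LYP-D3(BJ)/def2-SVP. The two forming bonds carry a C7-C8 bond order of 0.32 at the transition state and an O2-C1 bond order of 0.30. The three bonds already present in the partners stand at a C7-S4 bond order of 1.31, a C8-C1 bond order of 2.49 and an S4-O2 bond order of 1.15. C7-C8 stands at 32% of its change in bond order, and O2-C1 stands at 27% of its change in bond order. On average the two forming bonds stand at 29% of their change in bond order, with a synchronicity of 0.92 at the transition state. The blind forecast that the transition state would be early holds: this is an early transition state.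

The electronic structure of the encounter comes next. Turning to the frontier orbitals, the gap from the HOMO of partner B to the LUMO of partner A at B3LYP-D3(BJ)/def2-SVP, 7.2 eV, is larger than the gap from the HOMO of partner A to the LUMO of partner B at B3LYP-D3(BJ)/def2-SVP, 6.0 eV. On the charge of each partner, partner A has given up 0.06 e of charge at the transition state, and partner B has taken up 0.06 e of charge at the transition state.

The energies remain. What follows is electronic energy at ωB97M-V/def2-TZVP on geometries from B3LYP-D3(BJ)/def2-SVP in the gas phase wherever nothing else is named, with each barrier counted from the complex of the two partners. Each partner pays for its new shape at the saddle point: the electronic distortion energy of partner B at B3LYP-D3(BJ)/def2-SVP in the gas phase, 10.0 kcal/mol, is smaller than that of partner A, 15.2 kcal/mol. Between the two distorted partners the calculation has an electronic interaction energy of -13.2 kcal/mol between the two distorted partners at the transition state at B3LYP-D3(BJ)/def2-SVP in the gas phase. The step as a whole comes with a -51.0 kcal/mol reaction energy in electronic energy between the minima at the two ends of the path at ωB97M-V/def2-TZVP//B3LYP-D3(BJ)/def2-SVP in the gas phase. That leaves the height of the saddle point. Keeping the structures of the saddle point and of the minima on both sides as B3LYP-D3(BJ)/def2-SVP gave them, the barrier in electronic energy above the complex of the two partners in the gas phase is 16.9 kcal/mol at B3LYP-D3(BJ)/def2-SVP, 22.0 kcal/mol at B3LYP-D3(BJ)/def2-TZVP, 15.6 kcal/mol at PBE0-D3(BJ)/def2-SVP, 25.9 kcal/mol at ωB97X-D/def2-TZVP and 23.7 kcal/mol at ωB97M-V/def2-TZVP. The blind forecast of 17.0 kcal/mol for the barrier in electronic energy above the complex of the two partners at ωB97M-V/def2-TZVP//B3LYP-D3(BJ)/def2-SVP in the gas phase was 6.7 kcal/mol too low.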